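`CC[C:1]#[N+:6][CH2-:4].C[C:5]#[C:9]C(F)(F)F`

What does the group on C1 do to the barrier of this cycloaddition, and which other computed quantity changes along with that barrier?

In every member the ylide presents three atoms in a row: C1 carries the varied group, N6 next to it bears the formal positive charge, and C4 is a methylene end with the formal negative charge. In the alkyne `C[C:5]#[C:9]C(F)(F)F`, C5 carries a methyl group and C9 a trifluoromethyl group. The ethyl member, with the ylide `CC[C:1]#[N+:6][CH2-:4]`, serves as the drawn case: `CC[C:1]#[N+:6][CH2-:4].C[C:5]#[C:9]C(F)(F)F>>CC[C:1]1=[N:6][CH2:4][C:5](C)=[C:9]1C(F)(F)F`. Two bonds form, C1-C9 and C4-C5. The product `CC[C:1]1=[N:6][CH2:4][C:5](C)=[C:9]1C(F)(F)F` holds a five-membered ring. Only the group on C1 differs from member to member, and it sits directly on a reacting atom. The methyl member `[CH2-:4][N+:6]#[C:1]C` has a saturated carbon on C1, as the ethyl member does. The phenyl member `[CH2-:4][N+:6]#[C:1]c1ccccc1` and the 4-fluorophenyl member `[CH2-:4][N+:6]#[C:1]c1ccc(F)cc1` have a benzene ring joined to C1 through a ring carbon, and the fluorine of the latter stands para to that carbon.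

From these structures the forecaster reasoned that a saturated group on C1 would leave the ylide unconjugated. It expected the charge to stay on C4 and the frontier orbital to lie high, and it thought that the dipole would already be bent toward the shape of the cyclization. The forecaster judged that these features would make the ethyl and methyl members the most reactive. Ethyl was thought to be a marginally stronger donor than methyl, and the forecaster expected it to sit just below the methyl member. A benzene ring on C1 should conjugate with the ylide and spread the charge into the ring. The forecaster reasoned that this stabilisation would have to be paid back on the way to the transition state, and it argued that the lowered donor orbital would weaken the interaction with the alkyne. Fluorine at the para position should withdraw more than it would give back, and it should lower the donor orbital further. The forecaster expected the 4-fluorophenyl member to sit just above the phenyl member, and it expected both to sit above the ethyl and methyl members.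

Now the computed barriers. Energies are given in electronic energy at ωB97M-V/def2-TZVP//B3LYP-D3(BJ)/def2-SVP in the gas phase and a barrier is counted from the separated molecules, unless something else is named. The blind forecast that the barriers would rise in the order the ethyl member, the methyl member, the phenyl member and the 4-fluorophenyl member holds as far as the calculation tells them apart: in rising order of the barrier in electronic energy above the separated molecules at ωB97M-V/def2-TZVP//B3LYP-D3(BJ)/def2-SVP in the gas phase: the ethyl member, 3.0 kcal/mol, and the methyl member, 3.3 kcal/mol, about the same; the phenyl member, 4.4 kcal/mol, and the 4-fluorophenyl member, 4.5 kcal/mol, about the same. Across the four members that is a range of 1.5 kcal/mol between the lowest and the highest value of the barrier in electronic energy above the separated molecules at ωB97M-V/def2-TZVP//B3LYP-D3(BJ)/def2-SVP in the gas phase in the series.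

The first quantity to set beside these barriers is the reaction energy. In rising order of the reaction energy in electronic energy between the separate, relaxed molecules of the two sides at ωB97M-V/def2-TZVP//B3LYP-D3(BJ)/def2-SVP in the gas phase: the methyl member, -100.6 kcal/mol, and the ethyl member, -100.5 kcal/mol, about the same; the phenyl member, -97.3 kcal/mol, and the 4-fluorophenyl member, -97.1 kcal/mol, about the same. Does the reaction energy go along with the barrier here? Among the four members, in every pair that differs in both, the lower barrier in electronic energy above the separated molecules at ωB97M-V/def2-TZVP//B3LYP-D3(BJ)/def2-SVP in the gas phase goes with the lower reaction energy between the separate, relaxed molecules of the two sides.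

Next come the two forming distances at the transition state. In rising order of the length of C1-C9 at the transition state: the ethyl member, 2.43 Å, and the methyl member, 2.43 Å, about the same; the 4-fluorophenyl member, 2.48 Å, and the phenyl member, 2.48 Å, about the same. And the C1-C9 distance at the transition state, does it go along with the barrier? Among the four members, in every pair that differs in both, the lower barrier in electronic energy above the separated molecules at ωB97M-V/def2-TZVP//B3LYP-D3(BJ)/def2-SVP in the gas phase goes with the shorter C1-C9 distance at the transition state.

The other new bond is C4-C5. In rising order of the length of C4-C5 at the transition state: the 4-fluorophenyl member, 2.50 Å, and the phenyl member, 2.52 Å, about the same; the methyl member, 2.64 Å, and the ethyl member, 2.65 Å, about the same. Does the C4-C5 distance at the transition state go along with the barrier? Among the four members, in every pair that differs in both, the lower barrier in electronic energy above the separated molecules at ωB97M-V/def2-TZVP//B3LYP-D3(BJ)/def2-SVP in the gas phase goes with the longer C4-C5 distance at the transition state.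

Bond progress comes next, and bond orders are Wiberg bond orders in the IAO basis, at B3LYP-D3(BJ)/def2-SVP. The transition state is early in all four members. Take the ethyl member: C1-C9 stands at 16% of its change in bond order at the transition state of the ethyl member, and C4-C5 stands at 16% of its change in bond order. At the transition state of the ethyl member, C4-C5 and C1-C9 are about equally far along. Turning to the 4-fluorophenyl member, C1-C9 stands at 17% of its change in bond order at the transition state of the 4-fluorophenyl member, and C4-C5 stands at 19% of its change in bond order. At the transition state of the 4-fluorophenyl member, C4-C5 and C1-C9 are about equally far along.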